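The two molecules are a ketene that bears a fluorine atom on its terminal carbon and a cyclopropene that bears a methyl group on one carbon of its double bond: `O=[C:4]=[CH:6]F.C[C:8]1=[CH:5]C1>>C[C@:8]12C[C@H:5]1[C@H:6](F)[C:4]2=O`. In the product a four-membered ring with a ketone group shares one edge with the three-membered ring. Two bonds form, C6-C5 and C4-C8. In the calculation the reactant end of the path is one complex in which the two partners lie side by side.

Reactant end of the path, transition state, product end: in that order, the Wiberg orders (IAO basis, at B3LYP-D3(BJ)/def2-SVP) of the bonds that change: C6-C5 0.00, 0.14, 0.97; C4-C8 0.03, 0.51, 0.99; C6-C4 1.67, 1.47, 0.90; C8-C5 1.84, 1.35, 0.86. C4-C8 joins the carbonyl carbon of the ketene to the methyl-bearing carbon of the cyclopropene, and C6-C5 joins the fluorine-bearing carbon to the ring carbon that carries a hydrogen atom. By the computed orders, among the bonds that form or break the one furthest along at the transition state is C4-C8, which forms, at 50% of its change in bond order; the one least far along is C6-C5, which forms, at 15%.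

In e, and once more in the order reactant end of the path, transition state, product end, the labelled atoms bear these IAO charges, at B3LYP-D3(BJ)/def2-SVP: C6 -0.07, 0.00, 0.13; C4 0.37, 0.26, 0.35; C8 0.05, 0.04, -0.02; C5 -0.16, -0.04, -0.13. C4 is the central carbon of the ketene, set between the oxygen atom and the fluorine-bearing carbon, and the largest shift toward negative charge among the labelled atoms on the way to the transition state is C4's: 0.11 e. C5 is the unsubstituted carbon of the cyclopropene double bond, with the ring methylene group and the methyl-bearing carbon as its neighbours, and on the way to the transition state C5 has become more positive by 0.12 e: the largest such shift among the labelled atoms. Signs left aside, there is less charge on the labelled atoms at the transition state than at the reactant end of the path or at the product end. Reactant end of the path, transition state, product end: in that order, the sum of the Wiberg orders of the changing bonds that end at one atom: C4 (C4-C8 and C6-C4): 1.70, 1.98, 1.89, the transition state's neither the lowest nor the highest of the three by as much as 0.10; C5 (C6-C5 and C8-C5): 1.84, 1.49, 1.83, the transition state's the lowest of the three.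

For the closure of the four-membered ring from the ketene and the cyclopropene the calculation gives a barrier in electronic energy above the separated molecules at ωB97M-V/def2-TZVP//B3LYP-D3(BJ)/def2-SVP in the gas phase that comes to 9.1 kcal/mol.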